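I start with what is drawn. The reactant is `[H]/[N:6]=[N:1]\[CH:5]=[CH:2]\N`, an open chain. N6 is the terminal nitrogen and carries one hydrogen. It is double-bonded to N1. N1 is joined to C5, and C5 is double-bonded to C2. C2 carries the amino group and one hydrogen. The product is `N[CH:2]1[NH:6][N:1]=[CH:5]1`, a ring of four atoms as drawn.

Now the bonds. C2-N6 forms, and that is the only new bond. C5-C2 drops to a single bond. C5-N1 rises to a double bond. N1-N6 drops to a single bond. Nothing breaks outright. The two ends of the chain join, and the double bonds move along by one position.

What would one expect from the structures alone? The forecaster reasoned that the open chain keeps its conjugation across all four reacting atoms. It reasoned that the small ring gives this up and forces poor angles on its atoms. The amino group should end on a saturated ring carbon, and the forecaster thought that the product gains nothing much from it there. The forecaster argued that the end groups must rotate until the orbitals on C2 and N6 meet, and that the new bond would become real only once the ring is almost shut. The forecaster concluded that the transition state would be late and that the barrier would be demanding for a thermal reaction. It pictured one continuous ascent to one saddle point, and it expected no intermediate on the way.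

Now I walk the path. I need conventions before any number. For the energies, barriers are counted from the minimum at the reactant end of the path; unless something else is named they are given in electronic energy, in the gas phase, at B3LYP-D3(BJ)/def2-SVP. For the electronic bookkeeping, the charges are IAO charges and the bond orders are of Wiberg's kind, in the IAO basis.

I watch the gap between the two chain ends on the reactant side of the summit. In the calculation, 24% into the stretch of the path in which the bonds change, the electronic energy at B3LYP-D3(BJ)/def2-SVP in the gas phase stands at 25.3 kcal/mol above the minimum at the reactant end of the path; C2-N6 is 2.29 Å long (bond order 0.24).

Where is the summit? I find that the transition state lies at 49% of the stretch of the path in which the bonds change. The new bond has its own marker: C2-N6 is half changed at 47% of that stretch.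

How high is it? The top of the path corresponds to a barrier in electronic energy above the minimum at the reactant end of the path at B3LYP-D3(BJ)/def2-SVP in the gas phase that comes to 34.6 kcal/mol. A single-point energy on the same geometry yields a barrier in electronic energy above the minimum at the reactant end of the path at ωB97M-V/def2-TZVP//B3LYP-D3(BJ)/def2-SVP in the gas phase that comes to 33.2 kcal/mol.

I cross over and look at the same contact on the product side. There, 73% into the stretch of the path in which the bonds change, the electronic energy at B3LYP-D3(BJ)/def2-SVP in the gas phase stands at 26.9 kcal/mol above the minimum at the reactant end of the path; C2-N6 is 1.85 Å long (bond order 0.76).

Now I settle accounts with the forecast. On the height: the blind forecast of 38.0 kcal/mol for the barrier in electronic energy above the minimum at the reactant end of the path at B3LYP-D3(BJ)/def2-SVP in the gas phase lies 3.4 kcal/mol over the calculated value. The blind forecast that the transition state would be late does not hold: judged by how far the bond changes have come, the transition state is central. As to the course of the path, the forecast that the path would run in one stage holds: the path runs in one stage.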